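Note to self on the ring fragmentation `C[C:4]1=[N:3][CH2:2][CH:8]=[CH:9][C:5]1=O>>O=[C:5]=[CH:9][CH:8]=[CH2:2].C[C:4]#[N:3]`. What the forecaster could see: the drawn structures, the list of bonds that change, the level of theory and the medium. What it could not see: any energy, any length, any bond order from the calculation.

The structures themselves are quick to read. The reactant `C[C:4]1=[N:3][CH2:2][CH:8]=[CH:9][C:5]1=O` is a six-membered ring. Going round it: C2 is a methylene carbon, N3 is the imine nitrogen, C4 carries the methyl group, C5 is the carbonyl carbon, and C9 and C8 are the two alkene carbons that lead back to C2. Two ring bonds go. C5-C4 breaks, and C2-N3 breaks. What is left is two fragments: `C[C:4]#[N:3]`, built from C4 and N3 with the methyl group still on C4, and `[CH2:2]=[CH:8][CH:9]=[C:5]=O`, built from C2, C8, C9 and C5 with the oxygen still on C5. In the drawings C4-N3 goes from double to triple, and in the carbon chain C8-C9 goes from double to single while C2-C8 and C5-C9 go from single to double. The six reacting atoms are exactly the six ring atoms.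

Now the forecast, retold briefly. The forecaster reasoned that the nitrile is a very stable unit to make, but it thought that the cumulated product is a high-energy fragment. It reasoned that the ring is an ordinary closed ring that has nothing to release on opening. The forecaster concluded that the transition state should look like the products, with both breaking bonds already stretched, and that it should lie late on the path. On the barrier, the forecaster argued that fragmentations which unmask a nitrile should be demanding, because the triple bond would develop only once the ring is almost gone. It thought that the methyl group and the oxygen would help a bit, but it judged that neither would take much off the cost. On the two lengths, the forecaster expected C5-C4 to be the longer one at the transition state, because its cleavage would be what turns the carbonyl carbon into the cumulated carbon, which it judged the least favourable part. It expected C2-N3 to be somewhat shorter, because that bond would lead to the more stabilized nitrile end.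

Then the calculation, starting with geometry. For reference, the ring begins with a C5-C4 distance of 1.52 Å at the reactant end of the path and a C2-N3 distance of 1.44 Å. At the saddle point the calculation gives a C5-C4 distance of 2.05 Å at the transition state. On that length: the forecast of 2.30 Å for C5-C4 was 0.25 Å too long. For the other ring bond the calculation gives a C2-N3 distance of 2.18 Å. On that one: the forecast of 2.15 Å for C2-N3 was 0.03 Å too short, which counts as a hit. The forecast that C5-C4 would be longer than C2-N3 does not hold.

Next, how the motion at the saddle point looks. The calculation finds a single imaginary frequency of 542i cm-1. Within that mode, of the stretching of the two breaking bonds in the imaginary mode, C5-C4 makes up 76%.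

Convention before any bond order: by bond order is meant the Wiberg bond order in the IAO basis, by charge the IAO charge, at B3LYP-D3(BJ)/def2-SVP. For the two bonds that go, the bond order of C5-C4 at the transition state, 0.37, and that of C2-N3, 0.32, are about the same. The bonds that stay in the fragments show a bond order of 2.43 for C4-N3 at the transition state, a bond order of 1.52 for C2-C8 and a bond order of 1.36 for C5-C9. The whole set of changes comes with a synchronicity of 0.95 at the transition state, and along the path the bonds change in one stage.

Now the energy. Convention, stated once: barriers are counted from the minimum at the reactant end of the path; unless something else is named they are given in electronic energy, in the gas phase, at ωB97M-V/def2-TZVP//B3LYP-D3(BJ)/def2-SVP. The calculation gives a reaction energy in electronic energy between the minima at the two ends of the path at ωB97M-V/def2-TZVP//B3LYP-D3(BJ)/def2-SVP in the gas phase that comes to 27.5 kcal/mol. The climb to the saddle point comes out as a 64.2 kcal/mol barrier in electronic energy above the minimum at the reactant end of the path at ωB97M-V/def2-TZVP//B3LYP-D3(BJ)/def2-SVP in the gas phase. On the barrier: the blind forecast of 40.0 kcal/mol for the barrier in electronic energy above the minimum at the reactant end of the path at ωB97M-V/def2-TZVP//B3LYP-D3(BJ)/def2-SVP in the gas phase was 24.2 kcal/mol too low.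

That leaves the position of the saddle point on the path. In terms of progress, C5-C4 has made 62% of its change in bond order at the transition state, and C2-N3 has made 70% of its change in bond order. Averaged, on average the two breaking bonds stand at 66% of their change in bond order. On the position: the blind forecast that the transition state would be late holds: the saddle point is late.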